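On seeing the two reactants, the forecaster thought that the separated charges in the substrate should be very costly. The drawn step is `CC(C)(C)O[C@:7](Oc1ccccc1)([N@H+:6]1Cc2nc(-c3ccc(N4CCCC4)cc3CO)sc2[C@@H](O)C1)[O-:3].[c:8]1(=[O:9])[nH:4]cccc1>>c1(-c2sc3c(C[N:6]([C@@:7](Oc4ccccc4)(OC(C)(C)C)[OH:3])C[C@@H]3O)n2)ccc(cc1CO)N1CCCC1.[OH:9][c:8]1cccc[n:4]1`. As drawn, the step is a proton relay through 2-pyridone which converts a zwitterionic tetrahedral adduct into the neutral form. In the substrate C7 carries a tert-butoxy group, a phenoxy group, the anionic O3 and the cationic N6, and N6 bears H6. The rest of the substrate is a six-membered ring fused to a thiazole ring, with an aryl group on the thiazole that bears a pyrrolidine ring and a hydroxymethyl group. In the pyridone H4 sits on N4, and O9 is the carbonyl oxygen on C8. Two bonds form, O3-H4 and H6-O9, and two break, N6-H6 and N4-H4. In the products the formal charges on O3 and N6 are gone.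

The forecaster mistakenly reasoned that O3 would be far more basic than the deprotonated pyridone, when in fact the cationic N6 and the two other oxygens on C7 make O3 the weaker base. It argued that neutralising the charges should release a great deal of energy. That release was expected to exceed the price of forming the less favourable hydroxypyridine tautomer. The forecaster judged that the reactants would lie ready for the transfer, so only slight reorganisation should be needed. The forecaster inferred its barrier from these arguments. The forecaster pictured H4 moving towards O3 ahead of H6, since on its view of O3's basicity that transfer should be the most favourable. It reasoned that H4 would lie largely on O3 at the saddle, in a bond stretched beyond a normal hydroxyl bond. It reasoned that the newly basic O9 would pull on H6 and clearly lengthen N6-H6.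

Both energies and geometries are those of a neural network potential, OrbMol v2. The measure is gas-phase electronic energy, from the reactant-side minimum, if nothing else is said; at the reactant end the molecules lie together as one complex. This step has a 6.5 kcal/mol barrier. The blind forecast of 3.0 kcal/mol for the barrier turned out 3.5 kcal/mol too low. The balance of the step is a -1.8 kcal/mol reaction energy between the two end minima, where the products stay together as one complex. The path began from one starting conformer.

Now the bonds. GFN2-xTB yielded the Wiberg bond orders. The bonds that form show a bond order of 0.52 for O3-H4 in the transition structure and a bond order of 0.25 for H6-O9. The bonds that break show a bond order of 0.64 for N6-H6 and a bond order of 0.35 for N4-H4. Two carbon-oxygen bonds have a bond order of 1.13 for C7-O3 and a bond order of 1.36 for O9-C8.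

The lengths begin with the reactants, where the calculation returns N4-H4 measuring 1.04 Å at the start of the path and an N6-H6 distance of 1.05 Å at the path's reactant end. The saddle point shows O3-H4 at 1.15 Å at the saddle. The forecast of 1.12 Å for O3-H4 was 0.03 Å too short. The new hydroxyl group on C7 has O3-H4 measuring 1.00 Å in the path's last minimum. At the two oxygens, O3-H4 at the saddle, 1.15 Å, is shorter than H6-O9, 1.42 Å. The new hydroxyl group on C8 has H6-O9 of length 0.99 Å at the product end. At the two nitrogens, N4-H4 at the transition state, 1.36 Å, is longer than N6-H6, 1.13 Å. The blind guess of 1.15 Å for N6-H6 in the transition structure turned out 0.02 Å too long. The potential mimics ωB97M-V with def2-TZVPD. A correction fitted to DFT on steps of this kind lowered the energy of the saddle point by three tenths of a kcal/mol.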